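`CC(=O)[C:4]#[N+:5][N-:7]C.N#C/[CH:3]=[CH:2]\C#N`

Question: how far along its path does the saddle point of this step lie, and where does that place the step among others of its class?

The ring of reacting atoms at the saddle point has five members: C4, N5, N7, C2 and C3. The reaction that brings these atoms into contact is drawn as `CC(=O)[C:4]#[N+:5][N-:7]C.N#C/[CH:3]=[CH:2]\C#N>>CC(=O)[C:4]1=[N:5][N:7](C)[C@@H:2](C#N)[C@H:3]1C#N`. The step drawn here, read from left to right, is a 1,3-dipolar cycloaddition of a nitrile imine to an alkene.

The answer starts from the two molecules. One of them, `CC(=O)[C:4]#[N+:5][N-:7]C`, is an open chain that supplies three of the reacting atoms. In it, C4 is triply bonded to N5, and N5 is singly bonded to N7. As drawn, N5 carries a positive formal charge and N7 a negative one. C4 bears an acetyl group, so a ketone carbonyl stands directly next to it, and C4 carries no hydrogen. N7 bears a methyl group. The other molecule, `N#C/[CH:3]=[CH:2]\C#N`, supplies the remaining two reacting atoms, C3 and C2, which are joined by a double bond. Each of these carbons bears one hydrogen and one cyano group, and the two cyano groups stand cis across the double bond as drawn.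

Two bonds form between the molecules. The new bond C4-C3 joins the carbon end of the nitrile imine to C3, and the new bond N7-C2 joins its nitrogen end to C2. No bond breaks outright. In the same step, the C3-C2 double bond drops to a single bond, and the C4-N5 triple bond drops to a double bond.

The product is `CC(=O)[C:4]1=[N:5][N:7](C)[C@@H:2](C#N)[C@H:3]1C#N`. In it, C4 is doubly bonded to N5, N5 is singly bonded to N7, and N7 is bonded to C2, which is in turn bonded to C3, and C3 to C4, so a ring closes. The formal charges on N5 and N7 are gone as drawn. The groups stay on the atoms that bore them: the acetyl group on C4, the methyl group on N7, and one cyano group and one hydrogen on each of C2 and C3. C2 and C3 each now have four different neighbours and are drawn as stereocentres.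

A bond's progress is the share made of its change in Wiberg bond order from end to end of the path; the energies, electronic, in the gas phase, at B3LYP-D3(BJ)/def2-SVP, count from the complex of the two partners. The barrier comes to 7.7 kcal/mol, the reaction energy to -47.3 kcal/mol. At the saddle point C4-C3 measures 2.19 Å (bond order 0.28) and N7-C2 measures 2.49 Å (bond order 0.18). There the two forming bonds have come 24% of their way on the mean; in its class, 273 steps computed alike, the median is 23% and eight of ten lie between 19% and 26%: this step lies inside that span. Up to a reaction energy of -56.0 kcal/mol, their median, these steps make up the more downhill half, with saddle points at a median of 22%; the other half at 25%: in this class the bonds have come less far at the saddle points of the more downhill steps; this step is of the less downhill half. Beside two other classes computed alike, from the most downhill on, each with its median reaction energy and the median of how far the bonds have come at its saddle points: this step's class, 273 steps: -56.0 kcal/mol, 23%; a 1,3-dipolar cycloaddition of a diazo compound to an alkene, 657 steps: -23.3 kcal/mol, 34%; a loss of carbon monoxide from a furan-2,3-dione to an alpha-oxoketene, 158 steps: +18.8 kcal/mol, 69%. Within 4 points of the median of this step's class: there lie eight of ten or more of its steps, and so much a next step of the class has to allow for; less far the more downhill that next step is. On the same geometries the more reliable ωB97M-V/def2-TZVP gives this step a reaction energy of -56.3 kcal/mol. At ωB97M-V/def2-TZVP the median reaction energy for this step's class would be about -63 kcal/mol in place of -56.0 kcal/mol. At ωB97M-V/def2-TZVP the median reaction energy for the 1,3-dipolar cycloaddition of a diazo compound to an alkene would be about -31 kcal/mol in place of -23.3 kcal/mol.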